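`N=[C:9](N)[NH2:3].C/[N:4]=[CH:5]\O`

C5-N3, N4-C9, C9-N3 and C5-N4 are the bonds that have to be made, broken or changed in order in the reaction `N=[C:9](N)[NH2:3].C/[N:4]=[CH:5]\O>>[H]/N=[C:9](/N)[N:4](C)[CH:5](O)[NH2:3]`. The steps of its class are taken from two public data sets and computed anew: those in which the same pattern of bonds between the same elements forms, breaks and changes in order. The molecule on the left is guanidine. Its central carbon, C9, bears three nitrogens: N3 as an amino group, a second amino group without a label, and an imino nitrogen joined to C9 by a double bond. The partner is a small open-chain molecule of four heavy atoms: N4 bears a methyl group and is joined by a double bond to C5, and C5 bears a hydroxyl group and one hydrogen. Neither molecule holds a ring, and neither carries a formal charge. The reacting atoms are two carbons and two nitrogens, one bonded pair from each molecule: C9 with N3 in guanidine, C5 with N4 in the partner. The step crosses these pairs. The C9-N3 bond breaks. N3 attaches to C5 in a new C5-N3 bond, and N4 attaches to C9 in a new N4-C9 bond. The C5-N4 bond remains and drops to a single bond. Two bonds form and one breaks in the same step, and as drawn no hydrogen changes its atom. The methyl group on N4, the hydroxyl group on C5 and the imino group on C9 each stay on their atoms. At the saddle point the reacting atoms form a ring of four atoms. In the product, C5 bears the amino group N3 beside its hydroxyl group and hydrogen, and N4 bears three single bonds, to the methyl group, C5 and C9. Counted from the separated molecules: electronic energies, gas phase, geometries from B3LYP-D3(BJ)/def2-SVP throughout. 55.3 kcal/mol at B3LYP/def2-SVP, 48.4 kcal/mol at B3LYP-D3(BJ)/def2-SVP: this step's barrier moves by -6.9 kcal/mol between the two. For that change the class's median is -6.7 kcal/mol over 106 steps computed alike; eight of ten lie between -8.1 kcal/mol and -5.1 kcal/mol; this step lies inside that span. A next step of this class computed alike: its barrier at B3LYP/def2-SVP plus the class's median, give or take 1.6 kcal/mol, is what to expect at B3LYP-D3(BJ)/def2-SVP: it held in eight of ten or more of these steps. For this step the sum is 48.6 kcal/mol and the barrier at B3LYP-D3(BJ)/def2-SVP 48.4 kcal/mol: 0.2 kcal/mol apart, within the allowance; without the median added the miss is 6.9 kcal/mol; this step is itself among the 106 steps counted.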